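In the reaction `COc1ccc([C:5]2=[N:4][C@H:9](C)[CH2:8]2)cc1>>COc1ccc([C:5](/[N:4]=[CH:9]\C)=[CH2:8])cc1`, a para-methoxyphenyl group stands on one carbon of the small ring and a methyl group on another. As drawn, from left to right, this step is a four-electron ring opening of a 1-azetine. The reactant is a neutral four-membered ring of C5, N4, C9 and C8, and its one ring double bond lies between C5 and N4. C5 carries the para-methoxyphenyl group and no hydrogen, so the aryl ring stands directly on the carbon of that double bond. N4 carries no substituent: its two neighbours are C5 and C9. C9 carries the methyl group and one hydrogen; with four different neighbours, it is the stereocentre of the molecule as drawn. C8 is a methylene group with C5 and C9 as its two carbon neighbours. The ring bond between the methylene carbon and the methyl-bearing carbon, C8-C9, breaks. C8-C5 rises to a double bond, N4-C9 rises to a double bond, and C5-N4 drops to a single bond. No hydrogen passes from one atom to another, and the methoxy group and the aryl ring stay as drawn. The product `[CH2:8]=[C:5](/[N:4]=[CH:9]\C)c1ccc(OC)cc1` is an open chain running C8, C5, N4, C9, with a double bond at each end: C8 is now a terminal methylene group on C5, and C9 is an imine carbon bearing the methyl group and one hydrogen, drawn with the methyl group cis to C5 across N4-C9. Gas phase, electronic energies, barriers from the reactant at its lowest located minimum; the geometries come from B3LYP-D3(BJ)/def2-SVP. From B3LYP-D3(BJ)/def2-SVP to B3LYP-D3(BJ)/def2-TZVP this step's barrier goes from 38.3 kcal/mol to 37.1 kcal/mol: by -1.2 kcal/mol. That move has a median of -1.3 kcal/mol in its class (328 steps computed alike) and runs from -1.7 kcal/mol to -0.7 kcal/mol in eight of ten: this step lies inside that span. The barrier at B3LYP-D3(BJ)/def2-SVP with the class's median added came within 0.6 kcal/mol of the barrier at B3LYP-D3(BJ)/def2-TZVP in eight of ten or more of these steps: allow for as much on a next step of the class. Tried on this step: 37.0 kcal/mol expected, 37.1 kcal/mol found at B3LYP-D3(BJ)/def2-TZVP: off by 0.1 kcal/mol, inside the allowance.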